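`Cl/[CH:2]=[CH:7]\[CH:5]=[CH2:6].O=C1C=CC(=O)[CH:1]=[C:3]1F`

Chlorine sits on C2 at one end of the diene `[CH2:6]=[CH:5]/[CH:7]=[CH:2]\Cl`, and C6 at the other end is a methylene end. In the quinone `O=C1C=CC(=O)[C:3](F)=[CH:1]1`, fluorine sits on C3 and hydrogen on C1, and each of these two carbons is bonded to a carbonyl carbon. Two bonds form, C6-C3 and C2-C1. C5-C7 rises to a double bond, and C6-C5, C7-C2 and C3-C1 each drop to a single bond. The reacting atoms form a ring of six atoms, and the path in question is the exo one.

The forecaster judged the quinone strongly electron-poor because carbonyl groups flanked its reacting double bond and the fluorine added inductive withdrawal. The forecaster thought the chlorodiene only mildly electron-rich, but it reasoned that the electron demand was still favourable. The chlorine would raise the energy of the diene somewhat, and the new quaternary fluorinated centre would cost some energy as well. The forecaster concluded that the barrier would be typical of activated cycloadditions of a halogenated diene. The forecaster reasoned that turning two pi bonds into two sigma bonds would release a great deal of energy, and it expected the cis geometry of the chlorodiene and the quaternary centre to reduce that gain slightly.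

Energies are given in electronic energy at ωB97M-V/def2-TZVP//B3LYP-D3(BJ)/def2-SVP in the gas phase, unless something else is named, and a barrier is counted from the separated molecules. For the exo transition state, the calculation finds a barrier in electronic energy above the separated molecules at ωB97M-V/def2-TZVP//B3LYP-D3(BJ)/def2-SVP in the gas phase that comes to 24.4 kcal/mol. The blind forecast of 18.0 kcal/mol for the barrier in electronic energy above the separated molecules at ωB97M-V/def2-TZVP//B3LYP-D3(BJ)/def2-SVP in the gas phase came out 6.4 kcal/mol too low. Between the two sides of the step stands a -44.3 kcal/mol reaction energy in electronic energy between the separate, relaxed molecules of the two sides at ωB97M-V/def2-TZVP//B3LYP-D3(BJ)/def2-SVP in the gas phase. For the overall balance, the blind forecast of -30.0 kcal/mol for the reaction energy in electronic energy between the separate, relaxed molecules of the two sides at ωB97M-V/def2-TZVP//B3LYP-D3(BJ)/def2-SVP in the gas phase came out 14.3 kcal/mol too high.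

The same saddle point can be quoted in other kinds of energy. The first correction brings a barrier in electronic energy with zero-point energy above the separated molecules at ωB97M-V/def2-TZVP//B3LYP-D3(BJ)/def2-SVP in the gas phase that comes to 25.6 kcal/mol. Next on the ladder comes a barrier in enthalpy above the separated molecules at ωB97M-V/def2-TZVP//B3LYP-D3(BJ)/def2-SVP in the gas phase that comes to 24.9 kcal/mol. The step to free energy brings a barrier in free energy (harmonic, 1 atm) above the separated molecules at ωB97M-V/def2-TZVP//B3LYP-D3(BJ)/def2-SVP in the gas phase that comes to 39.7 kcal/mol. The treatment of the low modes then yields a barrier in free energy (low modes after Grimme, 1 atm) above the separated molecules at ωB97M-V/def2-TZVP//B3LYP-D3(BJ)/def2-SVP in the gas phase that comes to 40.1 kcal/mol. The standard state customary for the free energy of dissolved species fixes each species at unit molar concentration, where the other convention fixes unit pressure. On that molar footing, the harmonic treatment stands at a barrier in free energy (harmonic, 1 M) above the separated molecules at ωB97M-V/def2-TZVP//B3LYP-D3(BJ)/def2-SVP in the gas phase that comes to 37.9 kcal/mol. With the low modes treated as before, the figure is a barrier in free energy (low modes after Grimme, 1 M) above the separated molecules at ωB97M-V/def2-TZVP//B3LYP-D3(BJ)/def2-SVP in the gas phase that comes to 38.2 kcal/mol.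

The starting point of the count is a separate choice. Recounted from a second zero, the saddle point stands at a barrier in electronic energy above the complex of the two partners at ωB97M-V/def2-TZVP//B3LYP-D3(BJ)/def2-SVP in the gas phase that comes to 27.6 kcal/mol. In free energy, the count from the complex arrives at a barrier in free energy (low modes after Grimme, 1 M) above the complex of the two partners at ωB97M-V/def2-TZVP//B3LYP-D3(BJ)/def2-SVP in the gas phase that comes to 29.8 kcal/mol.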